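How high is the barrier to turning one ring past the other? I start with the drawings, and I read them atom by atom.

Here is compound P: `n1(C)c2[c:9]([cH:2]c1C(NC[C@H](N)C(=O)O)=O)[c:7]([cH:5]cc2)-[c:3]1[cH:4]ccc[c:8]1[CH2:10]C`. I see a benzene ring carrying an ethyl group. Through C3-C7 it joins the six-membered ring of an indole. The indole nitrogen carries a methyl group. The five-membered ring carries an amide, and the amide chain ends in a carbon bearing an amino group and a carboxylic acid.

Here is compound Q: `N(C[C@H](N)C(O)=O)C(=O)c1[nH]c2[c:12](c1[CH2:16]CC)[c:11]([cH:18]cc2)-[c:14]1[c:15](ccc[cH:13]1)[CH2:17]C`. I see the same ethyl-bearing benzene ring, this time joined through C14-C11 to the six-membered ring of an indole. The amide chain is the same as before. The indole nitrogen carries a hydrogen, and the five-membered ring also carries a propyl group.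

In each the step is the passage of two linked aromatic rings through a common plane. I need one source of numbers for both. The origin of both geometries and energies is a neural network potential, OrbMol v2. Now I look at the flanks of each bond.

Of the four atoms beside the axis of compound P, C9 belongs to a fused ring, C5 bears a hydrogen, C8 bears a methylene carbon and C4 bears a hydrogen. Of the four atoms beside the axis of compound Q, C12 belongs to a fused ring, C18 bears a hydrogen, C15 bears a methylene carbon and C13 bears a hydrogen. Those sets read alike atom for atom. The difference lies one step out. The ring carbon bonded to C9 bears H2, while the ring carbon bonded to C12 bears the propyl group, whose methylene holds H16. The molecules differ in more than the groups beside the axis. The methyl group on nitrogen in compound P stands far from the turning bond, and I set it aside.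

I take compound P first. At the top C8 of compound P faces C5 and C4 faces C9. Gas-phase electronic energy is meant, measured from the starting form. I read a 15.8 kcal/mol barrier for compound P. One starting conformer of each molecule was followed. I then compare the two ends. End minus start of compound P comes to 0.1 kcal/mol, and the two count as level. Next I follow the shape. The angle between the two ring planes of compound P is about 70° at the outset, 1° at the top and about 70° at the finish. I keep my eye on the hydrogens. Where C8 of compound P passes C5, the nearest approach is H10···H5 at 1.75 Å. Where C4 of compound P passes C9, H4···H2 closes to 1.68 Å at the top. At the top C3-C7 of compound P comes to 1.51 Å; it is 1.49 Å at the outset and 1.49 Å at the finish.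

I turn to compound Q and walk the same path. Going through the plane brings C15 of compound Q past C18 and C13 past C12. The energy table gives a saddle point 28.4 kcal/mol above the start for compound Q. I also read 27.1 kcal/mol for the reverse step of compound Q. The step of compound Q ends 1.3 kcal/mol above its start. The twist about C14-C11 of compound Q is about 80° at the outset, 9° at the top and about 75° at the finish. Where C15 of compound Q passes C18, H17···H18 closes to 1.72 Å at the top. At the top, where C13 of compound Q meets C12, H13···H16 is down to 1.80 Å. At the top the angle C14-C11-C12 of compound Q comes to 127°; it is 123° at the outset and 123° at the finish. At the outset C14-C11 of compound Q is 1.49 Å, at the top 1.51 Å, at the finish 1.49 Å.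

A single way over the top was located in each molecule, and more may exist. That gives me my pair of tops. The potential was fitted to ωB97M-V in def2-TZVPD. Now I set the pair side by side, and my opening question has its answer. Compound P passes over a barrier 12.6 kcal/mol lower than that of compound Q.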